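In the ketene `c1ccc([C:6]([CH:2]=[C:10]=[O:7])=[O:5])cc1`, the carbon C2 carries one hydrogen and stands between two groups: it is doubly bonded to the ketene carbon C10, which bears O7, and singly bonded to the carbonyl carbon C6, which bears O5 and a phenyl ring. In the aldehyde `FC(F)[CH:1]=[O:3]`, the carbonyl carbon C1 bears O3, one hydrogen and a difluoromethyl group. On the other side of the arrow stands one molecule, `FC(F)[C@@H:1]1[O:5][C:6](c2ccccc2)=[CH:2][C:10](=[O:7])[O:3]1`.

As drawn, from left to right, this step is a [4+2] cycloaddition of an alpha-oxoketene with a carbonyl compound to a 1,3-dioxin-4-one.

Two bonds are new on the product side. O5-C1 forms between the benzoyl oxygen of the ketene and the carbonyl carbon of the aldehyde, and C10-O3 forms between the ketene carbon and the aldehyde oxygen. No pair of atoms bonded in the reactants is parted in the product; what is gone is double-bond character. C1-O3 drops to a single bond, O5-C6 drops to a single bond and C2-C10 drops to a single bond, and C6-C2 rises to a double bond.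

The new ring has six atoms, four supplied by the ketene and two by the aldehyde. In the product, C1 bears O3, O5, its hydrogen and the difluoromethyl group; it is an acetal carbon, drawn as a stereocentre with one configuration. C10, with O7 and O3, is the carbonyl carbon of a cyclic ester. C6, with the phenyl ring, O5 and its double bond to C2, is the enol ether carbon.

One set of geometries, optimised at B3LYP-D3(BJ)/def2-SVP, serves both levels; by reaction energy is meant the difference between the separate, relaxed molecules of the two sides; electronic energies in the gas phase are used throughout. This step's reaction energy reads -32.0 kcal/mol at B3LYP/def2-SVP and -37.1 kcal/mol at B3LYP-D3(BJ)/def2-SVP; that is a shift of -5.1 kcal/mol. Among the 473 steps counted for this class, the shift has its median at -6.1 kcal/mol; -7.6 kcal/mol to -4.3 kcal/mol holds eight of ten; this step is among those counted and lies inside that span. For a further step of this class, the class's rule gives its reaction energy at B3LYP-D3(BJ)/def2-SVP as the one at B3LYP/def2-SVP less 6.1 kcal/mol; the margin is 1.8 kcal/mol, as far as that span reaches from the median; that margin is on the change of level alone. On this step: -32.0 kcal/mol less 6.1 kcal/mol gives -38.1 kcal/mol; at B3LYP-D3(BJ)/def2-SVP the calculation gives -37.1 kcal/mol, a gap of 1.0 kcal/mol, inside the margin.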